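In `N#CCC/[C:3]([CH2:8]CC#N)=[O+:7]/[O-:6]>>N#CCC/[C:3](=[CH:8]/CC#N)[O:7][OH:6]`, H8-O6 has to form and H8-C8 has to break. As drawn, from left to right, this step is a 1,4-shift of a hydrogen from the syn alkyl group of a carbonyl oxide to its end oxygen. The reactant `N#CCC[C:3]([CH2:8]CC#N)=[O+:7][O-:6]` is a carbonyl oxide in which C3 carries two identical chains, each made of two methylene groups capped by a cyano group. One of these chains is attached to C3 through C8, a methylene carbon that bears H8, a second hydrogen and a cyanomethyl group. C3 is double-bonded to O7, which carries a formal positive charge, and O7 is single-bonded to the terminal O6, which carries a formal negative charge. The product `N#CC/[CH:8]=[C:3](/CCC#N)[O:7][OH:6]` is a neutral alkenyl hydroperoxide: C8-C3 rises to a double bond, C3-O7 drops to a single bond, and O6 now bears the former H8. C8 now bears one hydrogen and the cyanomethyl group. One level throughout, B3LYP-D3(BJ)/def2-SVP, gas phase, geometries and harmonic frequencies included; in this class one molecule passes through the saddle point; each barrier is taken from the reactant at its lowest located minimum. To the electronic barrier is added the change in zero-point energy, the energy that a molecule's vibrations keep even at absolute zero. This step's barrier is 18.8 kcal/mol in electronic energy and 16.0 kcal/mol with zero-point energy: a correction of -2.8 kcal/mol. The class is counted over 52 steps: their median correction is -2.7 kcal/mol, and four in five of them fall between -3.1 kcal/mol and -2.4 kcal/mol; the step told here lies inside that range. Taking 2.7 kcal/mol off the electronic barrier of each of these steps gave the one with zero-point energy to within 0.4 kcal/mol in at least four cases in five: the margin to keep. On this step the rule predicts 16.1 kcal/mol, the calculation finds 16.0 kcal/mol, 0.1 kcal/mol away, inside the margin.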